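The question is which bonds are made and which are lost when these two molecules combine, and between which labelled atoms. In the tert-butylcyclopentadiene `CC(C)(C)[C:6]1=[CH:4]C[CH:3]=[CH:8]1`, the tert-butyl group sits on C6, right next to the diene terminus C4, while the other terminus, C3, has a neighbour C8 that carries a hydrogen. In cyanoacetylene `N#C[C:2]#[CH:7]`, the cyano group sits directly on the alkyne carbon C2, and C7 carries a hydrogen. The product is `CC(C)(C)[C:6]1=[CH:8][C@H:3]2C[C@@H:4]1[CH:7]=[C:2]2C#N`. The step drawn here, read from left to right, is a Diels-Alder reaction with an alkyne as the dienophile. C3 and C4 each carry one hydrogen and are linked through the methylene carbon of the five-membered ring. Two bonds form: C4-C7 and C3-C2. No bond breaks as drawn. C4-C6 drops to a single bond, and C8-C3 drops to a single bond. C6-C8 rises to a double bond. C7-C2, a triple bond in the alkyne, is a double bond in the product. The product is bicyclic: C3, C8, C6, C4, C7 and C2 make up a six-membered ring, and the methylene carbon is bonded to both C3 and C4. C3 and C4 are stereocentres in the product as drawn.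

By reaction energy is meant the difference between the separate, relaxed molecules of the two sides; the energies are electronic, in the gas phase; one set of geometries, optimised at B3LYP-D3(BJ)/def2-SVP, serves both levels. This step's reaction energy is -33.0 kcal/mol at B3LYP/def2-SVP and -40.6 kcal/mol at B3LYP-D3(BJ)/def2-SVP; that is a shift of -7.6 kcal/mol. Within the class, over 393 counted steps, the shift has its median at -9.3 kcal/mol; -11.8 kcal/mol to -7.0 kcal/mol holds eight of ten; this step is among those counted and lies inside that span. With a further step of this class in hand, the reaction energy at B3LYP-D3(BJ)/def2-SVP is estimated as the one at B3LYP/def2-SVP less 9.3 kcal/mol, with a margin of 2.5 kcal/mol (how far that span reaches from its median); it is the shift's spread that the margin measures: how near either level comes to the true value is another matter. This step by the rule: -33.0 kcal/mol less 9.3 kcal/mol comes to -42.3 kcal/mol; at B3LYP-D3(BJ)/def2-SVP the calculation gives -40.6 kcal/mol; the difference, 1.7 kcal/mol, is inside the margin; if the 9.3 kcal/mol is left out, the gap comes to 7.6 kcal/mol.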